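How do these two molecules join into a ring, and how high is the barrier on the way?

Let us begin at the reactant end of the path, with the two molecules as drawn, `C[N-:5][N+:8]#[C:9]C(F)(F)F` and `C[C:3](C)=[CH:1]OC(F)(F)F`. Take the first one atom by atom. N5 carries a methyl group and a formal negative charge. N8, next to it, carries a formal positive charge and is triply bonded to C9, and C9 bears a trifluoromethyl group. That gives a chain of three heavy atoms, N5, N8 and C9, with two open ends. Now the second molecule. C3 carries two methyl groups and is doubly bonded to C1, and C1 bears one hydrogen and a trifluoromethoxy group.

The whole change, written out, is `C[N-:5][N+:8]#[C:9]C(F)(F)F.C[C:3](C)=[CH:1]OC(F)(F)F>>C[N:5]1[N:8]=[C:9](C(F)(F)F)[C@H:1](OC(F)(F)F)[C:3]1(C)C`. The step drawn here, read from left to right, is a 1,3-dipolar cycloaddition of a nitrile imine to an alkene.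

Compare the two sides and the work to be done is plain. Two bonds form: C9-C1 joins the carbon end of the chain to the hydrogen-bearing carbon of the second molecule, and N5-C3 joins the nitrogen end to the carbon with the two methyl groups. C1-C3 drops to a single bond, and N8 and C9 are joined by a double bond in the product. The drawn product has no formal charges, and N5, N8, C9, C1 and C3 make up a ring of five atoms. The groups stay where they were: the methyl group on N5, the two methyl groups on C3, the hydrogen and the trifluoromethoxy group on C1, and the trifluoromethyl group on C9.

To follow this along the path we need two conventions. Unless something else is named, barriers are counted from the complex of the two partners and given in electronic energy, in the gas phase, at B3LYP-D3(BJ)/def2-SVP. Also, by bond order is meant the Wiberg bond order in the IAO basis. The path runs in one stage.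

Keep your eye on the two gaps, C9-C1 and N5-C3. 3% of the way along the stretch of the path in which the bonds change, the electronic energy at B3LYP-D3(BJ)/def2-SVP in the gas phase lies 8.4 kcal/mol above the complex of the two partners; C9-C1 measures 2.59 Å (bond order 0.06), N5-C3 measures 2.72 Å (0.05).

Where does the transition state lie? The transition state comes at 30% of the stretch of the path in which the bonds change. The climb to that saddle point comes out as an 11.6 kcal/mol barrier in electronic energy above the complex of the two partners at B3LYP-D3(BJ)/def2-SVP in the gas phase. Beside it stands a 14.3 kcal/mol barrier in electronic energy above the complex of the two partners at ωB97M-V/def2-TZVP//B3LYP-D3(BJ)/def2-SVP in the gas phase.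

How far have the two forming bonds come at the transition state? The two forming bonds have made 22% of their change in bond order at the transition state, on average: by that measure (under 40% early, over 60% late) it is early; where it lies on the way, in per cent of the stretch, is another measure.

Now look again at C9-C1 and N5-C3: 50% of the way along the stretch of the path in which the bonds change, the electronic energy at B3LYP-D3(BJ)/def2-SVP in the gas phase lies 5.4 kcal/mol above the complex of the two partners; C9-C1 measures 1.99 Å (bond order 0.59), N5-C3 measures 2.28 Å (0.41).

The path goes on beyond the point at 50% of that stretch: the energy there is still 66.3 kcal/mol above the minimum at the product end of the path. The calculation finds a reaction energy of -60.9 kcal/mol in electronic energy between the minima at the two ends of the path at B3LYP-D3(BJ)/def2-SVP in the gas phase.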